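`F[B-:1](F)([CH2:2][CH:9]=[CH2:6])[N+:7](Cc1ccc(Br)cc1)=[CH2:3]`

Ring to track: B1, C2, C9, C6, C3, N7 and back to B1, six atoms in a loop, with the link from C6 to C3 the one missing in the reactant. The step as drawn: `F[B-:1](F)([CH2:2][CH:9]=[CH2:6])[N+:7](Cc1ccc(Br)cc1)=[CH2:3]>>F[B:1](F)[N:7](Cc1ccc(Br)cc1)[CH2:3][CH2:6][CH:9]=[CH2:2]`. As drawn, from left to right, this step is a transfer of the allyl group from boron to the imine carbon within the adduct of an allylborane with an imine, over a ring of six, giving an aminoborane.

Reading the reactant: B1 carries two fluorine atoms, the allyl chain through C2, and N7. N7 carries a benzyl group with bromine on its ring and is double-bonded to C3, a methylene end. C6 is the methylene end of the allyl chain. B1 bears the formal negative charge and N7 the formal positive one; both are neutral in the product. C6-C3 forms and C2-B1 breaks in the same step. Around the ring, C9-C2 rises to a double bond, C6-C9 drops to a single bond and N7-C3 drops to a single bond. B1-N7 is drawn single on both sides.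

Open questions: how long are the two reacting bonds at the saddle point, how far has each come, and where does that point lie between the two ends? How high is it, and where does the step end?

The saddle point has C6-C3 at 2.11 Å and C2-B1 at 1.79 Å at the transition state, with the ring atoms in a chair. For scale, the path starts with C2-B1 measuring 1.63 Å at the reactant end of the path and ends with C6-C3 measuring 1.54 Å at the product end of the path.

Bookkeeping note: the charges are IAO charges and the bond orders are of Wiberg's kind, in the IAO basis, at B3LYP-D3(BJ)/def2-SVP. Now the progress of each bond. C6-C3 has covered 41% of the way to its product bond order at the transition state, and C2-B1 has covered 28% of the way to its product bond order. The two forming and breaking bonds have made 35% of their change in bond order on average. This is an early transition state, and along the path the bonds change in one stage.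

What about the bonds around the rest of the ring? The allyl chain shows a bond order of 1.28 for C9-C2 at the transition state and a bond order of 1.49 for C6-C9. On the nitrogen side there is a bond order of 1.43 for N7-C3 and a bond order of 0.85 for B1-N7.

Does C3 take up electron density on the way to the saddle point? The calculation has a charge of -0.05 e on C3 at the reactant end of the path beside a charge of -0.09 e on C3 at the transition state. Its partner C6 shows a charge of -0.33 e on C6 at the reactant end of the path beside a charge of -0.31 e on C6 at the transition state.

Now the height. Convention for these notes: unless something else is named, barriers are counted from the minimum at the reactant end of the path and given in electronic energy, in the gas phase, at ωB97M-V/def2-TZVP//B3LYP-D3(BJ)/def2-SVP. The calculation gives a barrier that comes to 9.3 kcal/mol in electronic energy above the minimum at the reactant end of the path at ωB97M-V/def2-TZVP//B3LYP-D3(BJ)/def2-SVP in the gas phase. And the end of the step? The path closes with a reaction energy that comes to -25.4 kcal/mol in electronic energy between the minima at the two ends of the path at ωB97M-V/def2-TZVP//B3LYP-D3(BJ)/def2-SVP in the gas phase.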